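`c1ccc([C:8]([CH:3]=[C:2]=[O:5])=[O:10])cc1.C[C:7]#[CH:6]>>C[c:7]1[c:2](=[O:5])[cH:3][c:8](-c2ccccc2)[o:10][cH:6]1`

`c1ccc([C:8]([CH:3]=[C:2]=[O:5])=[O:10])cc1.FC(F)(F)[C:7]#[CH:6]>>FC(F)(F)[c:7]1[c:2](=[O:5])[cH:3][c:8](-c2ccccc2)[o:10][cH:6]1`

The two reactions drawn here belong to one class: read from left to right, each is a [4+2] cycloaddition of an alpha-oxoketene with an alkyne to a 4H-pyran-4-one.

The methyl member and the trifluoromethyl member share one partner, the alpha-oxoketene, and one set of reacting atoms. In this molecule, C8 carries the phenyl ring and the carbonyl oxygen O10. It is joined through C3, which bears a hydrogen, to the ketene carbon C2, with its oxygen O5. The second partner in each member is a terminal alkyne, with a hydrogen on C6 and the substituent on C7.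

Two bonds form in each reaction: O10-C6 and C2-C7. No connection between atoms breaks. O10-C8 drops to a single bond, C3-C2 drops to a single bond, and C8-C3 rises to a double bond. C6-C7, a triple bond in the alkyne, stands as a double bond in the product.

The one group that is changed is the substituent on C7: a methyl group in the methyl member, a trifluoromethyl group in the trifluoromethyl member. It sits directly on a reacting atom, the alkyne carbon that forms the new bond to C2.

Each product is a six-membered ring of O10, C6, C7, C2, C3 and C8. The phenyl ring stands on C8, O5 is the ketone oxygen on C2, and the varied group stands on C7, beside that ketone carbon.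

The zero of both barriers is the separated molecules; both levels are asked on one set of geometries, optimised at B3LYP-D3(BJ)/def2-SVP; at 1.0 kcal/mol or less a gap counts as too close to call; the barriers are told in electronic energy, in the gas phase. The methyl member comes to a barrier of 16.5 kcal/mol at B3LYP-D3(BJ)/def2-SVP, the trifluoromethyl member to one of 14.0 kcal/mol; the gap is 2.5 kcal/mol, and the lower barrier is the trifluoromethyl member's. At B3LYP-D3(BJ)/def2-TZVP the barrier is 20.3 kcal/mol for the methyl member and 18.2 kcal/mol for the trifluoromethyl member; between the two lies a gap of 2.1 kcal/mol, the trifluoromethyl member being the lower. The methyl member's barrier moves by +3.8 kcal/mol from B3LYP-D3(BJ)/def2-SVP to B3LYP-D3(BJ)/def2-TZVP, the trifluoromethyl member's by +4.2 kcal/mol; the gap, the trifluoromethyl member's barrier less the methyl member's, goes from -2.5 kcal/mol to -2.1 kcal/mol: a move of 0.4 kcal/mol. Among 299 counted pairs that 216 reactions of the class form, a gap moves by 0.3 kcal/mol in the median where a barrier moves by 3.6 kcal/mol (sizes alone), and by 0.6 kcal/mol or less in eight pairs of ten; 196 of the pairs have a gap that is called at B3LYP-D3(BJ)/def2-SVP: at B3LYP-D3(BJ)/def2-TZVP the order is kept in 179 of these, turned round in none and too close to call in 17; this pair is among those counted. With a further pair of the class in view, the gap at B3LYP-D3(BJ)/def2-TZVP is usually found within 0.6 kcal/mol of the gap at B3LYP-D3(BJ)/def2-SVP; against a gap's 0.3 kcal/mol, a barrier's own median move is 3.6 kcal/mol: twice as much or more; these numbers are on the change of level alone, not on how true either level is. The gap of this pair moves by 0.4 kcal/mol, which lies within the 0.6 kcal/mol of eight in ten; the trifluoromethyl member has the lower barrier at B3LYP-D3(BJ)/def2-SVP and at B3LYP-D3(BJ)/def2-TZVP alike: the order holds.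

How often such an estimate holds was counted on some computed cases of the class; for further cases it may hold less often.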